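`[NH:2]=[CH2:7].CC(N)(O)[CH:8]([OH:5])[CH2:9]C`

The alcohol carbon C8 of the amino diol `CC(N)(O)[CH:8]([OH:5])[CH2:9]C` bears the hydroxyl group O5-H5 and one hydrogen, and two carbons stand next to it. One is C9, a methylene carbon that carries a methyl group, so that C9 and its methyl form an ethyl group on C8. The other carries a methyl, an amino and a second hydroxyl group. The partner is methanimine, `[NH:2]=[CH2:7]`: C7 is a bare methylene end with two hydrogens, N2 bears one hydrogen, and no other group sits on either atom. The step as drawn is `[NH:2]=[CH2:7].CC(N)(O)[CH:8]([OH:5])[CH2:9]C>>C[CH2:9][CH2:7][NH2:2].CC(N)(O)[CH:8]=[O:5]`. The steps of its class are taken from two public data sets and computed anew: those in which the same pattern of bonds between the same elements forms, breaks and changes in order.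

Two bonds form and two break in this one step. C8-C9 breaks and C7-C9 forms, which moves the ethyl group from C8 to C7. O5-H5 breaks and N2-H5 forms, which hands H5 from oxygen to nitrogen. C8-O5 rises to a double bond, and C7-N2 drops to a single bond. At the saddle point the reacting atoms form a ring of six atoms: C7, N2, H5, O5, C8 and C9. None of the bonds in the methyl, amino and second hydroxyl groups changes as drawn. One product is a straight chain of three carbons that ends in N2, now an amino group with two hydrogens. The other product is an aldehyde, in which C8 bears O5, one hydrogen and the carbon with the three groups it had from the start.

The geometries come from B3LYP-D3(BJ)/def2-SVP; the barriers, electronic energies in the gas phase, count from the separated molecules. This step's barrier reads 72.7 kcal/mol at M06-2X/def2-TZVP and 73.1 kcal/mol at ωB97M-V/def2-TZVP, a move by +0.4 kcal/mol. Among the 130 steps of its class computed alike the median move is +0.6 kcal/mol; between -0.6 kcal/mol and +1.4 kcal/mol lie eight of ten: this step lies inside that span. What to allow for on a next step of this class computed alike: 1.2 kcal/mol around the barrier at M06-2X/def2-TZVP with the class's median added, as in eight of ten or more of these steps. On this step itself 72.7 kcal/mol with the median added gives 73.3 kcal/mol, 0.2 kcal/mol from the 73.1 kcal/mol at ωB97M-V/def2-TZVP: within that allowance; without the median added the miss is 0.4 kcal/mol; this step is itself among the 130 steps counted.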